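In this case the forecaster had the drawn structures and the bonds that change, and it had none of the numbers of the calculation. The step as drawn is `c12c(c(n(c(n1)COc1ccc(cc1Cl)Cl)NC(=O)CSc1n[c:7](c(C#N)c(n1)-c1ccccc1)[Cl:3])=O)cccc2.c1ccn[n-:4]1>>c1(n(c(COc2ccc(Cl)cc2Cl)nc2c1cccc2)NC(=O)CSc1n[c:7](c(c(-c2ccccc2)n1)C#N)-[n:4]1nccc1)=O.[Cl-:3]`. As drawn, the step is an attack of an anionic nucleophile at a halogen-bearing aromatic carbon. C7 carries Cl3 in the substrate, and N4 is the charged nitrogen of the pyrazolide. C7-N4 forms and C7-Cl3 breaks, which releases chloride as the second product.

The forecaster reasoned that C7 was strongly activated. It reasoned that negative charge entering the ring could spread onto both ring nitrogens and the cyano group. A bare delocalised anion meeting so electrophilic a carbon should face only a small intrinsic barrier. The forecaster assumed that the anion would cling to the acidic amide hydrogen and other polarised hydrogens before attack, and that it would have to give up part of that binding on moving to C7. The forecaster concluded that the barrier should stand above that of a bare activated ring. At the saddle point the forecaster expected C7-Cl3 to be stretched only moderately, since the ring should take up the incoming charge before chloride departs. The forming C7-N4 bond was expected to stay long compared with the product, and the forecaster pictured an early attack on a strongly activated carbon.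

The origin of both geometries and energies is OrbMol v2 (a neural network potential). For what comes next, gas-phase electronic energy is meant, measured from the partners' complex.

How high is the climb to the saddle point? The calculation arrives at a barrier of 2.0 kcal/mol; the blind forecast of 8.0 kcal/mol for the barrier came out 6.0 kcal/mol too high. The step as a whole comes to a -34.3 kcal/mol reaction energy from one end of the path to the other, with the products still together as one complex. A single conformer and arrangement of the partners was followed, and a lower one may exist.

The geometry comes next. The charges and the Wiberg bond orders were computed with GFN2-xTB. For the new bond, the optimised structures show a C7-N4 length of 1.40 Å at the end of the path and a C7-N4 distance of 2.27 Å at the transition state. The guess of 2.00 Å for C7-N4 was 0.27 Å too short. The same saddle point carries a C7-N4 bond order of 0.23. The bond to chlorine there carries a C7-Cl3 bond order of 0.98. Its lengths in the computed structures are a C7-Cl3 distance of 1.72 Å at the reactant end of the path and a C7-Cl3 distance of 1.73 Å at the saddle. The guess of 1.92 Å for C7-Cl3 turned out 0.19 Å too long. The potential imitates ωB97M-V/def2-TZVPD. To match DFT on steps of this kind, the energy of the saddle point was lowered by three tenths of a kcal/mol.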